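`CS(=O)(=O)[N:8]=[N+:4]=[N-:3].CO[C:6](C)=[CH2:5]`

On the board we have a methylsulfonyl group on N8 of the azide chain N8-N4-N3, and a methoxy group and a methyl group on C6 of the double bond, with C5 a bare methylene end: `CS(=O)(=O)[N:8]=[N+:4]=[N-:3].CO[C:6](C)=[CH2:5]>>CO[C@:6]1(C)[N:8](S(C)(=O)=O)[N:4]=[N:3][CH2:5]1`. As drawn, from left to right, this step is a 1,3-dipolar cycloaddition of an azide to an alkene. Two bonds form, N8-C6 and N3-C5, and the drawn product has a five-membered ring. C6-C5 drops to a single bond, and so does N8-N4.

What can we say before any calculation? The forecaster reasoned that the sulfonyl group would pull density out of the azide and that the methoxy group would push density into the alkene. It expected N3-C5 to form ahead of N8-C6 with positive character building at C6. The forecaster judged that this polar character would ease the climb. It reasoned that the lost oxygen conjugation would cost something against that. For the overall energy the forecaster reasoned that two pi bonds traded for two sigma bonds would release energy. It thought the sulfonyl group on the ring nitrogen and the lost oxygen conjugation would trim that release.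

Now we need an energy. What follows is electronic energy at ωB97M-V/def2-TZVP on geometries from B3LYP-D3(BJ)/def2-SVP in the gas phase, with each barrier counted from the separated molecules, wherever nothing else is named. For the saddle point the calculation finds a barrier that comes to 16.3 kcal/mol in electronic energy above the separated molecules at ωB97M-V/def2-TZVP//B3LYP-D3(BJ)/def2-SVP in the gas phase. The blind forecast of 16.0 kcal/mol for the barrier in electronic energy above the separated molecules at ωB97M-V/def2-TZVP//B3LYP-D3(BJ)/def2-SVP in the gas phase was 0.3 kcal/mol too low, which counts as a hit.

Let us walk through the kinds of energy. With zero-point energy we reach a barrier that comes to 17.4 kcal/mol in electronic energy with zero-point energy above the separated molecules at ωB97M-V/def2-TZVP//B3LYP-D3(BJ)/def2-SVP in the gas phase. The enthalpy of activation is the difference in enthalpy between the saddle point and the separated molecules, with zero-point energy, thermal energy and the pressure-volume term included. For enthalpy we write a barrier that comes to 16.8 kcal/mol in enthalpy above the separated molecules at ωB97M-V/def2-TZVP//B3LYP-D3(BJ)/def2-SVP in the gas phase. For free energy we start from a barrier that comes to 30.6 kcal/mol in free energy (harmonic, 1 atm) above the separated molecules at ωB97M-V/def2-TZVP//B3LYP-D3(BJ)/def2-SVP in the gas phase. The Grimme treatment of low modes gives a barrier that comes to 31.1 kcal/mol in free energy (low modes after Grimme, 1 atm) above the separated molecules at ωB97M-V/def2-TZVP//B3LYP-D3(BJ)/def2-SVP in the gas phase. The harmonic treatment at the other standard state gives a barrier that comes to 28.7 kcal/mol in free energy (harmonic, 1 M) above the separated molecules at ωB97M-V/def2-TZVP//B3LYP-D3(BJ)/def2-SVP in the gas phase. With low modes and standard state both changed, we land on a barrier that comes to 29.2 kcal/mol in free energy (low modes after Grimme, 1 M) above the separated molecules at ωB97M-V/def2-TZVP//B3LYP-D3(BJ)/def2-SVP in the gas phase.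

Now we keep the geometries and change the level. One set of structures, the saddle point and the minima on both sides as optimised at B3LYP-D3(BJ)/def2-SVP, gives a barrier in electronic energy above the separated molecules in the gas phase of 7.8 kcal/mol at B3LYP-D3(BJ)/def2-SVP, 14.0 kcal/mol at M06-2X/6-311+G(d,p), 12.5 kcal/mol at M06-2X/6-31G(d), 12.6 kcal/mol at ωB97X-D/def2-SVP and 16.3 kcal/mol at ωB97M-V/def2-TZVP. Set against the geometry's own level, in electronic energy in the gas phase, the change from B3LYP-D3(BJ)/def2-SVP to M06-2X/6-31G(d)//B3LYP-D3(BJ)/def2-SVP raises the barrier, counted from the separated molecules, by 4.7 kcal/mol. Next to that entry, in electronic energy in the gas phase, the change from B3LYP-D3(BJ)/def2-SVP to M06-2X/6-311+G(d,p)//B3LYP-D3(BJ)/def2-SVP raises the barrier, counted from the separated molecules, by 6.2 kcal/mol. For the remaining level, in electronic energy in the gas phase, the change from B3LYP-D3(BJ)/def2-SVP to ωB97X-D/def2-SVP//B3LYP-D3(BJ)/def2-SVP raises the barrier, counted from the separated molecules, by 4.8 kcal/mol.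

Last come the continuum media. The barrier, counted from the separated molecules, rises by 1.1 kcal/mol on the way from the gas phase into a conductor-like polarizable continuum model of acetonitrile, at B3LYP-D3(BJ)/def2-SVP, in electronic energy, while the barrier, counted from the separated molecules, moves by 0.5 kcal/mol on the way from the gas phase into the SMD (solvation model based on density) continuum model of acetonitrile, at B3LYP-D3(BJ)/def2-SVP, in electronic energy: the two values count as about the same. In the other solvent, the barrier, counted from the separated molecules, moves by 0.7 kcal/mol on the way from the gas phase into a conductor-like polarizable continuum model of toluene, at B3LYP-D3(BJ)/def2-SVP, in electronic energy: the two values count as about the same, and the barrier, counted from the separated molecules, moves by 0.7 kcal/mol on the way from the gas phase into the SMD (solvation model based on density) continuum model of toluene, at B3LYP-D3(BJ)/def2-SVP, in electronic energy: the two values count as about the same.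

Where does the step lead? We write down a -24.5 kcal/mol reaction energy in electronic energy between the minima at the two ends of the path at ωB97M-V/def2-TZVP//B3LYP-D3(BJ)/def2-SVP in the gas phase. Beside it stands a -19.3 kcal/mol reaction energy in electronic energy between the minima at the two ends of the path at B3LYP-D3(BJ)/def2-SVP in the gas phase. Then comes a -26.7 kcal/mol reaction energy in electronic energy between the separate, relaxed molecules of the two sides at ωB97M-V/def2-TZVP//B3LYP-D3(BJ)/def2-SVP in the gas phase. On the energy of the whole step, the blind forecast of -26.0 kcal/mol for the reaction energy in electronic energy between the separate, relaxed molecules of the two sides at ωB97M-V/def2-TZVP//B3LYP-D3(BJ)/def2-SVP in the gas phase was 0.7 kcal/mol too high, which counts as a hit.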